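How high is the barrier between this radical and its ring?

The step as drawn: `c1c(-c2ccnc3n2ncc3C(=O)c2sccc2)[c:8]c(s1)N(C(=O)CC(C)C)C[CH:4]=[CH2:5]>>[CH:4]1[CH2:5][c:8]2c(-c3ccnc4c(C(=O)c5cccs5)cnn34)csc2N(C1)C(CC(C)C)=O`

Which atoms react? In the reactant C8 is the radical carbon of a five-membered ring that contains sulfur, and it bears no substituent. C5 is the terminal methylene carbon of an allyl group, joined by its double bond to C4.

Which groups stand nearby? One ring neighbour of C8 bears the nitrogen, and the other bears a fused bicyclic group with a ketone on it. That nitrogen carries the allyl group and an acyl group, so the alkene is tethered to the ring next to C8.

Read left to right, the step is a six-membered ring closure by an aryl radical onto an allyl group.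

Which bonds change? C5-C8 forms, and C5-C4 turns into a single bond. As drawn, nothing breaks. In the product the unpaired electron stands on C4. The product also holds a new six-membered ring, fused to the sulfur ring.

How long are these two bonds at the saddle point? The optimised structure has C5-C8 of length 2.32 Å at the saddle point and C5-C4 measuring 1.35 Å at the saddle point.

How does the double bond compare on the two sides of the step? Its two lengths are C5-C4 measuring 1.32 Å at the reactant end and C5-C4 measuring 1.49 Å at the path's product end. The new bond appears as C5-C8 measuring 1.50 Å at the path's product end.

How high does the barrier lie? For the energies, counting starts at the starting minimum, in gas-phase electronic energy. Behind the coordinates and energies stands a neural network potential named OrbMol v2. The computation returns a barrier of 4.3 kcal/mol. The path was traced from a single initial conformer.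

Where does the step finish? It comes out with a -38.1 kcal/mol reaction energy, from one end of the path to the other. The potential approximates ωB97M-V/def2-TZVPD.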